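`[H]/N=[CH:9]/[CH:7](C(=C)C)[C-:1]=[NH2+:8]`

C1-C9 to be made and C7-C9 to be broken: what takes place in `[H]/N=[CH:9]/[CH:7](C(=C)C)[C-:1]=[NH2+:8]>>[H]/N=[CH:9]/[C:1]([NH2:8])=[CH:7]/C(=C)C`, how far is the barrier of this step corrected, and what margin serves for a further step of its class?

The class of this step gathers steps that start from one molecule, drawn from a public data set and recomputed at one level, in each of which, as here, a carbon-carbon bond forms, a carbon-carbon bond breaks, a carbon-carbon single bond becomes a double bond and a carbon-nitrogen double bond becomes a single bond. Of a structure only the changing bonds, and which of them have an atom in common, decide on membership; 9 non-hydrogen atoms is the largest member's size.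

The reactant is an open chain. Its C7 is a saturated carbon with one hydrogen and three carbon neighbours: C1, C9 and the central carbon of an isopropenyl group. C9 is the carbon of an imine group; it bears one hydrogen and a double bond to a nitrogen that carries a hydrogen of its own. C1 bears no hydrogen. Its two neighbours are C7 and N8, and it carries the formal negative charge, while N8, double-bonded to it, carries the formal positive charge and two hydrogens.

C1-C9 forms and C7-C9 breaks, which transfers the imine group from C7 to the neighbouring C1. C1-N8 drops to a single bond and C1-C7 rises to a double bond. At the saddle point C1, C7 and C9 make up a three-membered ring, and N8 lies outside it. The product has no formal charges: C1 now bears C9 and the amino group of N8, and C7 bears its hydrogen and the isopropenyl group besides C1.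

The two barriers are taken from the minimum at the reactant end of the path; one level serves throughout, B3LYP-D3(BJ)/def2-SVP, for geometries and harmonic frequencies too; free energies are for an ideal gas at 1 atm, 298.15 K; in this class one molecule passes through the saddle point. To reach a free energy of activation the electronic barrier is corrected for zero-point energy, for thermal enthalpy and, through minus the temperature times its change, for entropy. In free energy the barrier of this step reads 27.0 kcal/mol, in electronic energy 28.1 kcal/mol: they differ by the correction, -1.1 kcal/mol. Four in five of 114 counted steps of the class show a correction from -2.2 kcal/mol to -0.5 kcal/mol, median -1.3 kcal/mol; this step's correction lies inside that range. With 1.3 kcal/mol taken off, the electronic barrier met the barrier in free energy within 0.9 kcal/mol in at least four of five counted steps; the same serves for a further step of the class. Here: 28.1 kcal/mol less 1.3 kcal/mol leaves 26.8 kcal/mol, against 27.0 kcal/mol computed: 0.2 kcal/mol apart, inside the margin.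

How often such an estimate holds was counted on some computed cases of the class; for further cases it may hold less often.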